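With a chlorine and an aryl ring flanking the bond, what does it take for this phenyl ring to turn past the purine?

`NC(=O)C1(N)CCN(c2ncn[c:9]3c2[n:10][c:11](-[c:7]2[cH:2]ccc[c:3]2[Cl:1])[n:6]3-[c:4]2ccc(Cl)c[cH:8]2)CC1`

The moving bond is C11-C7, which joins the five-membered ring of the purine to the phenyl ring. Next to the axis, C3 bears a chlorine, C2 bears a hydrogen, N6 bears an aryl ring and N10 is bare. The motion is a rotation about the bond between two aromatic rings, by way of the flat form. In the flat form N6 lines up with C2, and N10 with C3.

The forecaster, working from the drawing alone, reasoned that conjugation favours a flat arrangement, yet C11 sits between N10 and N6 and the bulky chlorophenyl group on N6 stands nearly perpendicular to the purine, so the start ought to be strongly twisted. In that view the chlorine on C3 lies near the lone pair of N10, while H2 on C2 lies next to the aryl group on N6. This flat form looked like the easier of the pair on offer, with the chlorine facing the bare nitrogen instead of the aryl ring. It still carried a penalty on each side, the forecaster thought: the chlorine pressed against the lone pair of N10, adding electrostatic repulsion to close contact, and H2 pushed against the ipso carbon C4, although that ring can stay perpendicular and present its edge or face at modest strain. The outward splay of the exocyclic angles on the five-membered ring seemed to ease both contacts, with some bond-angle bending relieving more. Regained conjugation was counted as a partial offset, and the hydrogen contact and the chlorine repulsion were weighed as roughly equal shares of the cost. The piperidine and the amide were set aside as remote.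

Now the calculation. Barriers are gas-phase electronic energies above the starting form. OrbMol v2, a neural network potential taught on ωB97M-V/def2-TZVPD results, gave the structures and energies; only one starting conformer was followed. The phenyl ring crosses a 7.4 kcal/mol barrier. The forecast of 6.5 kcal/mol for the barrier was 0.9 kcal/mol too low. Start and end differ by 0.4 kcal/mol and count as level. The twist of one ring against the other reads 0° at the transition state, against about 65° in the first minimum and about 65° in the second minimum. On the twist at the start the forecaster said 55°, which is about 10° too narrow. The dihedral angle N6-C11-C7-C3 measures 179° at the transition state.

Now the contacts the forecaster named. C4···H2 at 2.24 Å is the closest contact on its side at the transition state. N10···Cl1 closes to 2.87 Å at the transition state. At the transition state the angle C11-C7-C2 comes to 121°; it is 120° in the first minimum and 119° in the second minimum. Watch the neighbour as well: the motion takes a turn about N6-C4 with it. Only this passage was computed, not the one that brings N6 past C3.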